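Look at what sits on the reacting atoms in `Br[C:1]#[N+:4][O-:7].CC(=O)N(C)[C:6](C)=[CH2:5]>>CC(=O)N(C)[C@:6]1(C)[C:1](Br)=[N:4][O:7][CH2:5]1`. In the left-hand molecule, C1 carries a bromine atom and a triple bond to N4. N4 bears a positive charge, and O7, attached to N4, bears a negative charge. In the alkene, C5 is a bare methylene end. C6 is the substituted end: it carries a methyl group and an amide nitrogen, and that nitrogen holds a methyl group and an acetyl group of its own. What has to happen? Two bonds form, C1-C6 and O7-C5, while C1-N4 drops to a double bond and C6-C5 drops to a single bond. The product holds a five-membered ring of C1, N4, O7, C5 and C6, with the bromine atom still on C1. The step drawn here, read from left to right, is a 1,3-dipolar cycloaddition of a nitrile oxide to an alkene.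

The saddle point and the minima on both sides were optimised at B3LYP-D3(BJ)/def2-SVP, and each further level is a single point on those structures. That leaves you with two questions. How high is the barrier, and how much energy does the step release? And how far do those numbers differ from level to level?

What follows is electronic energy at B3LYP-D3(BJ)/def2-SVP in the gas phase, with each barrier counted from the separated molecules, wherever nothing else is named. Start with the level of the geometry itself. How high is the saddle point? The calculation gives a barrier of 10.0 kcal/mol above the separated molecules, in electronic energy at B3LYP-D3(BJ)/def2-SVP in the gas phase. For the step from end to end, you get a reaction energy that comes to -45.6 kcal/mol between the separate, relaxed molecules of the two sides, in electronic energy at B3LYP-D3(BJ)/def2-SVP in the gas phase.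

Take B3LYP/6-31G(d) next, on those same structures. What does the saddle point cost there? Here the step has a barrier of 16.6 kcal/mol above the separated molecules, in electronic energy at B3LYP/6-31G(d)//B3LYP-D3(BJ)/def2-SVP in the gas phase. Between its two ends you find a reaction energy that comes to -42.2 kcal/mol between the separate, relaxed molecules of the two sides, in electronic energy at B3LYP/6-31G(d)//B3LYP-D3(BJ)/def2-SVP in the gas phase. Going from B3LYP-D3(BJ)/def2-SVP to B3LYP/6-31G(d)//B3LYP-D3(BJ)/def2-SVP, in electronic energy in the gas phase, raises the barrier, counted from the separated molecules, by 6.6 kcal/mol.

How high is the saddle point now? You have a barrier of 13.5 kcal/mol above the separated molecules, in electronic energy at PBE0-D3(BJ)/def2-TZVP//B3LYP-D3(BJ)/def2-SVP in the gas phase. For the two ends, you have a reaction energy that comes to -49.2 kcal/mol between the separate, relaxed molecules of the two sides, in electronic energy at PBE0-D3(BJ)/def2-TZVP//B3LYP-D3(BJ)/def2-SVP in the gas phase. Going from B3LYP-D3(BJ)/def2-SVP to PBE0-D3(BJ)/def2-TZVP//B3LYP-D3(BJ)/def2-SVP, in electronic energy in the gas phase, raises the barrier, counted from the separated molecules, by 3.5 kcal/mol.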